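`[cH:2]1[cH:7][n:10][n:6][cH:9][n:1]1.COB(OC)/[CH:4]=[CH:11]/C`

Groups first. C4 carries the dimethoxyboryl group and C11 carries the methyl group, and a double bond joins C4 to C11. The other partner is a ring of six atoms, three of them nitrogen. C9 sits between N1 and N6, C7 sits between C2 and N10, and each bears one hydrogen. C7 and C9 face each other across the ring. The whole step as drawn: `[cH:2]1[cH:7][n:10][n:6][cH:9][n:1]1.COB(OC)/[CH:4]=[CH:11]/C>>COB(OC)[C@H:4]1[C@H:7]2[CH:2]=[N:1][C@H:9]([N:6]=[N:10]2)[C@@H:11]1C`

As drawn, from left to right, this step is a Diels-Alder reaction of an azine with an alkene.

Two bonds form: C7-C4 and C9-C11. In the drawn product C4-C11 drops to a single bond, N10-N6 rises to a double bond, C2-N1 rises to a double bond, and N10 and N6 bridge C7 and C9.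

What would one expect from the structures alone? The forecaster reasoned that C9 would be the hungriest ring carbon with two nitrogens beside it. It judged C7 to be less electrophilic with one nitrogen and one carbon beside it. It expected C9-C11 to change before C7-C4 on that account. The forecaster judged the boron group and the methyl group too weakly polarizing to stabilize a charged intermediate. It expected a path in one stage, with both bonds moving through one saddle. The transition state should be central, with both new bonds partly made. For the barrier the forecaster weighed what the ring would give up against the donor strength of the alkene, and it guessed a value from these two.

Now the calculation. For the numbers, the level is B3LYP-D3(BJ)/def2-SVP in the gas phase and the energies are given in electronic energy, unless something else is named; a barrier is counted from the complex of the two partners. Bond orders are Wiberg bond orders in the IAO basis.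

The atoms to watch are C7 with C4 and C9 with C11, the pairs that have to close. 5% into the stretch of the path in which the bonds change, the electronic energy at B3LYP-D3(BJ)/def2-SVP in the gas phase stands at 10.8 kcal/mol above the complex of the two partners; C7-C4 is 2.65 Å long (bond order 0.05), C9-C11 is 2.61 Å long (0.06).

Where does the transition state lie? The transition state lies at 55% of the stretch of the path in which the bonds change. The blind forecast that the transition state would be central holds: judged by how far the bond changes have come at the transition state, 44% on average (under 40% early, over 60% late), the transition state is central; the per cent of the stretch says where it lies on the way, which is another measure.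

How high is the saddle? The calculation gives a barrier of 25.0 kcal/mol in electronic energy above the complex of the two partners at ωB97M-V/def2-TZVP//B3LYP-D3(BJ)/def2-SVP in the gas phase. Next comes a barrier of 23.8 kcal/mol in electronic energy above the complex of the two partners at B3LYP-D3(BJ)/def2-SVP in the gas phase. The blind forecast of 24.0 kcal/mol for the barrier in electronic energy above the complex of the two partners at B3LYP-D3(BJ)/def2-SVP in the gas phase lies 0.2 kcal/mol over the calculated value and counts as a hit.

Do C9-C11 and C7-C4 change together or one after the other? C9-C11 is half changed at 58% of the stretch of the path in which the bonds change, and C7-C4 is half changed at 61% of that stretch. The blind forecast that C9-C11 would change before C7-C4 along the path stays open: the calculation does not settle it. The forecast that the path would run in one stage holds: along the path the bonds change in one stage.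

Now C7-C4 and C9-C11 once more. 75% into the stretch of the path in which the bonds change, the electronic energy at B3LYP-D3(BJ)/def2-SVP in the gas phase stands at 17.5 kcal/mol above the complex of the two partners; C7-C4 is 1.97 Å long (bond order 0.64), C9-C11 is 1.84 Å long (0.71).

At 75% of that stretch the path is not yet at its end: the energy there lies 20.5 kcal/mol above the minimum at the product end of the path. The step has a -3.0 kcal/mol reaction energy in electronic energy between the minima at the two ends of the path at B3LYP-D3(BJ)/def2-SVP in the gas phase. On the same geometries the more reliable ωB97M-V/def2-TZVP gives this step a reaction energy of -9.3 kcal/mol.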